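Let us put the step on the board: `C/[CH:6]=[CH:3]/[CH:8]=[O:5].C1C[CH:1]=[CH:9]1>>C[C@@H:6]1[CH:3]=[CH:8][O:5][C@H:1]2CC[C@@H:9]12`. We begin with what sits on the reacting atoms. C6 carries a methyl group and is double-bonded to C3, C3 is joined to C8, and C8 is double-bonded to the oxygen O5. In the other partner, C1 and C9 are the two doubly bonded carbons of a four-membered ring, and each of them bears one methylene carbon of that ring. We see two bonds that must form: C6-C9 and O5-C1. They close a new six-membered ring, fused to the four-membered one. In the drawing, C3-C8 rises to a double bond, while C6-C3, C8-O5 and C9-C1 each drop to a single bond. The step drawn here, read from left to right, is a hetero-Diels-Alder reaction of a heterodiene with an alkene. The path we follow is the exo one.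

What might we look for before any numbers come in? The forecaster reasoned that an electron-poor enal and an unactivated alkene would pair without strong polarization. It thought the four-membered ring would help, since its double bond should be eager to become a single bond. From these two sides the forecaster inferred a figure for the barrier. The forecaster reasoned that C6 would be the softer end and that the hard oxygen O5 would be slower to bond, so C6-C9 should change before O5-C1. It expected both new bonds to change in one passage with no intermediate. The forecaster reasoned that the gain from the ring would come only as the new bonds matured; it expected a central transition state.

Now we walk the path with the calculation. Unless the sentence names something else, read every energy as electronic energy at B3LYP-D3(BJ)/def2-SVP in the gas phase and every barrier as measured from the complex of the two partners. By bond order is meant the Wiberg bond order in the IAO basis, by charge the IAO charge. We keep our eyes on C6-C9 and O5-C1. Once 4% of the stretch of the path in which the bonds change lies behind, the electronic energy at B3LYP-D3(BJ)/def2-SVP in the gas phase has come to 8.6 kcal/mol above the complex of the two partners; C6-C9 measures 2.59 Å (bond order 0.06), O5-C1 measures 2.51 Å (0.05).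

Where does the transition state lie? The transition state lies at 47% of the stretch of the path in which the bonds change. On its place along the way, the blind forecast that the transition state would be central does not hold: early or late is judged here by the bond orders: on average the two forming bonds have come 38% of their way at the transition state (early under 40%, late over 60%), which makes it early; the place on the way, in per cent of the stretch, is a second measure.

How high is the pass? The calculation gives a barrier of 23.9 kcal/mol in electronic energy above the complex of the two partners at ωB97M-V/def2-TZVP//B3LYP-D3(BJ)/def2-SVP in the gas phase. Along the path itself we have a barrier of 19.8 kcal/mol in electronic energy above the complex of the two partners at B3LYP-D3(BJ)/def2-SVP in the gas phase. The blind forecast of 25.0 kcal/mol for the barrier in electronic energy above the complex of the two partners at B3LYP-D3(BJ)/def2-SVP in the gas phase came out 5.2 kcal/mol too high.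

Do C6-C9 and O5-C1 change together or one after the other? C6-C9 reaches half of its change at 50% of the stretch of the path in which the bonds change, and O5-C1 reaches half of its change at 60% of that stretch. On the sequence, the blind forecast that C6-C9 would change before O5-C1 along the path has the numbers leaning in its favour: they put C6-C9 ahead, though not by enough on every measure for a firm call. The forecast that the path would run in one stage holds: along the path the bonds change in one stage.

We come back to C6-C9 and O5-C1 once more. Once 75% of the stretch of the path in which the bonds change lies behind, the electronic energy at B3LYP-D3(BJ)/def2-SVP in the gas phase has come to 4.0 kcal/mol above the complex of the two partners; C6-C9 measures 1.74 Å (bond order 0.85), O5-C1 measures 1.88 Å (0.65). The point at 75% of that stretch is not the path's end: its energy stands 33.6 kcal/mol above the minimum at the product end of the path. The calculation finds a reaction energy of -29.6 kcal/mol in electronic energy between the minima at the two ends of the path at B3LYP-D3(BJ)/def2-SVP in the gas phase.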